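The question is what the step `C/[N:5]=[CH:8]/N.C[NH:4][CH2:9]C>>C[N:5]([CH:8](N)[NH:4]C)[CH2:9]C` changes at its reacting atoms, and what two calculations of its barrier tell about a next step of its class. The amidine `C/[N:5]=[CH:8]/N` has a methyl group on N5, and N5 is joined by a double bond to C8. C8 carries one hydrogen and an amino group. The amine `C[CH2:9][NH:4]C` is a secondary amine: N4 carries a methyl group, one hydrogen and C9, and C9 is the methylene end of an ethyl group. The reacting atoms are therefore two nitrogens and a carbon of the amidine's double-bonded pair and the amine's ethyl group, and each of the two nitrogens N4 and N5 has a methyl group beside the bonds in question. What is called its class here: steps of two public data sets, computed anew, whose bonds form, break and change in order between the same elements and in the same pattern as this one's.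

Two molecules enter this step and one leaves it. The amine nitrogen attaches to the amidine carbon: the bond N4-C8 forms. The ethyl group passes from one nitrogen to the other: C9-N4 breaks and C9-N5 forms. C8-N5 drops to a single bond. In all, two bonds form, one breaks and one changes its order, and no hydrogen changes its place. At the saddle point N4, C8, N5 and C9 form a ring of four atoms. In the product C8 bears three nitrogens, namely N4, N5 and the amino group, along with its hydrogen, while N5 bears the ethyl group beside its methyl group and C8.

The geometries come from B3LYP-D3(BJ)/def2-SVP; the barriers, electronic energies in the gas phase, count from the separated molecules. This step's barrier is 81.8 kcal/mol at M06-2X/def2-TZVP and 80.3 kcal/mol at ωB97M-V/def2-TZVP: it moves by -1.5 kcal/mol. The 106 steps of its class computed alike show -0.8 kcal/mol in the median for that change, eight of ten between -1.7 kcal/mol and 0.0 kcal/mol: this step lies inside that span. The barrier at M06-2X/def2-TZVP with the class's median added came within 0.9 kcal/mol of the barrier at ωB97M-V/def2-TZVP in eight of ten or more of these steps: allow for as much on a next step of the class. On this step itself 81.8 kcal/mol with the median added gives 81.0 kcal/mol, 0.7 kcal/mol from the 80.3 kcal/mol at ωB97M-V/def2-TZVP: within that allowance; with nothing added the two barriers lie 1.5 kcal/mol apart; this step is one of the 106 steps counted.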